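`C/[C:3](O)=[CH:4]\C[CH:2](N)[NH:6]C`

How much does the barrier of this step depend on the kind of calculation, and what do I allow for on a next step of its kind?

Begin with the groups on the reacting atoms: C3 carries a hydroxyl group and a methyl group, and C2 carries an amino group and the methylamino nitrogen N6, as the drawn reaction has it: `C/[C:3](O)=[CH:4]\C[CH:2](N)[NH:6]C>>C[C:3](O)([CH:4]1C[CH:2]1N)[NH:6]C`. This step is classed by the bonds that change in it: a carbon-carbon bond forms, a carbon-nitrogen bond forms, a carbon-nitrogen bond breaks and a carbon-carbon double bond becomes a single bond; the other members are steps that start from one molecule, taken from two public data sets and computed anew, that share this pattern. The class takes in which changing bonds share an atom and leaves out all else in a structure; in size the members go up to 10 non-hydrogen atoms.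

The reactant is an open-chain enol: C3 and C4 share the double bond, C4 bears one hydrogen, and a methylene group links C4 to C2, which bears one hydrogen of its own. N6 bears one hydrogen and its methyl group. In the step, N6 changes partners: C2-N6 breaks and N6-C3 forms. C2-C4 forms in the same step, and C3-C4 drops to a single bond. At the saddle point the reacting atoms C2, C3, C4 and N6 make a ring of four atoms.

The product is a cyclopropane: its new three-membered ring consists of C2, C4 and the methylene carbon. C2 now bears the amino group as its one substituent, and C4 bears C3 as a side chain. C3 is now a saturated carbon with the hydroxyl group, the methyl group and N6 on it.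

Gas phase, electronic energies, barriers from the minimum at the reactant end of the path; the geometries come from B3LYP-D3(BJ)/def2-SVP. At B3LYP-D3(BJ)/def2-SVP this step's barrier is 69.3 kcal/mol, at ωB97M-V/def2-TZVP 70.1 kcal/mol: a move by +0.8 kcal/mol. That move has a median of -1.7 kcal/mol in its class (182 steps computed alike) and runs from -3.8 kcal/mol to +2.4 kcal/mol in eight of ten: this step lies inside that span. A median move of -1.7 kcal/mol is less than the scatter around it: the allowance counts for more than the median; what carries over to a next step computed alike is the barrier at B3LYP-D3(BJ)/def2-SVP plus the class's median, with an allowance of 4.1 kcal/mol, as an estimate of the barrier at ωB97M-V/def2-TZVP: eight of ten or more of the counted steps lay inside. Taken as it is, this step's barrier at B3LYP-D3(BJ)/def2-SVP misses the one at ωB97M-V/def2-TZVP by 0.8 kcal/mol; the sum with the median, 67.6 kcal/mol, is 2.5 kcal/mol off, within the allowance; here the barrier at B3LYP-D3(BJ)/def2-SVP taken as it is lies nearer than the sum. This step belongs to the 182 steps counted.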